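We start with the ring of atoms in which the bonds change, and to find it we write the step out on the board: `CO[C:5]([O:9][C@H:4](Oc1ccccc1)[CH:3]=[CH2:7])=[CH2:1]>>CO[C:5](=[O:9])[CH2:1][CH2:7]/[CH:3]=[CH:4]\Oc1ccccc1`. The step drawn here, read from left to right, is a Claisen-type [3,3]-sigmatropic rearrangement of an allyl vinyl or allyl aryl ether, sulfide or amine.

Let us walk along the reactant from one end. C1 is doubly bonded to C5, C5 carries a methoxy group and is singly bonded to O9, O9 is bonded to C4, C4 carries a phenoxy group and is bonded to C3, and C3 is doubly bonded to C7. The two ends of that chain, C1 and C7, are the atoms that join. C1-C7 forms and O9-C4 breaks. C5-O9 rises to a double bond, and C1-C5 drops to a single bond. At the other end of the chain, C4-C3 rises to a double bond and C3-C7 drops to a single bond. At the transition state these six atoms are the ring, and its shape is a chair.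

The saddle point and the minima on both sides are optimised at B3LYP-D3(BJ)/def2-SVP, and every other level we write up here is a single point on those structures. Our questions are plain ones. How high is the barrier at the level of the geometry, what do the other levels give for it, and how large is the difference from level to level? What becomes of the reaction energy on the same structures?

Here the level is B3LYP-D3(BJ)/def2-SVP in the gas phase, energies are told in electronic energy and a barrier is measured from the reactant at its lowest located minimum, save where something else is named. Our first entry on the board is a barrier of 18.2 kcal/mol at B3LYP-D3(BJ)/def2-SVP in the gas phase, in electronic energy, above the reactant at its lowest located minimum. Beneath it we write a barrier of 19.6 kcal/mol at B3LYP/def2-SVP//B3LYP-D3(BJ)/def2-SVP in the gas phase, in electronic energy, above the reactant at its lowest located minimum. The third entry is a barrier of 24.9 kcal/mol at ωB97M-V/def2-TZVP//B3LYP-D3(BJ)/def2-SVP in the gas phase, in electronic energy, above the reactant at its lowest located minimum.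

Now the reaction energies, from the same structures. This column opens with a -36.9 kcal/mol reaction energy at B3LYP-D3(BJ)/def2-SVP in the gas phase, in electronic energy, between the reactant and the product, each at its lowest located minimum. Next to it stands a -36.3 kcal/mol reaction energy at B3LYP/def2-SVP//B3LYP-D3(BJ)/def2-SVP in the gas phase, in electronic energy, between the reactant and the product, each at its lowest located minimum. The column closes with a -35.2 kcal/mol reaction energy at ωB97M-V/def2-TZVP//B3LYP-D3(BJ)/def2-SVP in the gas phase, in electronic energy, between the reactant and the product, each at its lowest located minimum.

We return to the barrier and take the differences in the same order of levels. What does the dispersion term do here? In the calculation, at B3LYP-D3(BJ)/def2-SVP, in electronic energy, the D3(BJ) dispersion term lowers the barrier, counted from the reactant at its lowest located minimum, by 1.4 kcal/mol. And the remaining shift in the barrier? For this saddle point, set against B3LYP-D3(BJ)/def2-SVP, ωB97M-V/def2-TZVP//B3LYP-D3(BJ)/def2-SVP raises the barrier, counted from the reactant at its lowest located minimum, by 6.7 kcal/mol; both barriers are in electronic energy in the gas phase.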